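The bonds to be made and broken stand in the reaction as drawn, `C[C:7]#[N+:10][N-:3][C:8](C)=[C:1](C)[CH3:9]>>C/[CH:7]=[N:10]/[N:3]=[C:8](/C)[C:1](C)=[CH2:9]`: H9-C7 forms and H9-C9 breaks. H9 starts on C9, a methyl carbon bonded to C1, and ends on C7, the nitrile carbon at the other end of the chain C9, C1, C8, N3, N10, C7. The drawing also rearranges the bonding along that chain: C9-C1 rises to a double bond, C1-C8 drops to a single bond and C8-N3 rises to a double bond. N10-C7, triple as drawn in the reactant, is double as drawn in the product, and the formal charges on N10 and N3 are absent from the product.

As drawn, from left to right, this step is a [1,6] shift of hydrogen from a methyl group, cis to the dipole on the far carbon of the vinyl group, to the nitrile carbon of an N-vinyl nitrile imine, giving an azine. This shift is one of two rival steps of this nitrile imine, and this calculation does not show it to beat the other, ring closure to a 4H-pyrazole.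

What stays open concerns the height of this one saddle point. How high is it? From which minimum is it counted? And what becomes of the number when the energy is taken at other levels on the same geometries?

The level is ωB97M-V/def2-TZVP//B3LYP-D3(BJ)/def2-SVP in the gas phase, the energies are given in electronic energy and a barrier is counted from the reactant at its lowest located minimum, unless something else is named. For the passage of H9 from C9 to C7, the calculation arrives at a 24.9 kcal/mol barrier in electronic energy above the reactant at its lowest located minimum at ωB97M-V/def2-TZVP//B3LYP-D3(BJ)/def2-SVP in the gas phase.

The minimum at the reactant end of the path is a starting point of its own. For the same saddle point, the calculation reports a 22.4 kcal/mol barrier in electronic energy above the minimum at the reactant end of the path at ωB97M-V/def2-TZVP//B3LYP-D3(BJ)/def2-SVP in the gas phase.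

Next the structures stay fixed and the energy method changes. On the geometries optimised at B3LYP-D3(BJ)/def2-SVP, the saddle point's and those of the minima on both sides, the barrier in electronic energy above the reactant at its lowest located minimum in the gas phase comes to 23.7 kcal/mol at B3LYP-D3(BJ)/def2-SVP, 24.6 kcal/mol at B3LYP/6-31G(d), 22.9 kcal/mol at B3LYP-D3(BJ)/6-31G(d) and 24.9 kcal/mol at ωB97M-V/def2-TZVP. Two of these values can be set against the one that belongs to the geometries themselves. In electronic energy in the gas phase, the change from B3LYP-D3(BJ)/def2-SVP to B3LYP/6-31G(d)//B3LYP-D3(BJ)/def2-SVP moves the barrier, counted from the reactant at its lowest located minimum, by 0.9 kcal/mol: the two values count as about the same. Beside that comparison, in electronic energy in the gas phase, the change from B3LYP-D3(BJ)/def2-SVP to B3LYP-D3(BJ)/6-31G(d)//B3LYP-D3(BJ)/def2-SVP moves the barrier, counted from the reactant at its lowest located minimum, by 0.8 kcal/mol: the two values count as about the same.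

What remains is where the step leads, which is to the azine `C=C(C)/C(C)=N\N=C\C`. The shift has a reaction energy of -24.1 kcal/mol in electronic energy between the minima at the two ends of the path at B3LYP-D3(BJ)/def2-SVP in the gas phase. The same shift has a reaction energy of -30.3 kcal/mol in electronic energy between the minima at the two ends of the path at ωB97M-V/def2-TZVP//B3LYP-D3(BJ)/def2-SVP in the gas phase.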